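The forecaster could see the two reacting structures, the bonds that change, and what was asked. It could see no number of the calculation. A sceptic begins with the same drawing: `C[C@H]([C@H]1C(=O)CCC2=C[C@@H](O)C[C@H](C)[C@]21C)[CH:1]=[O:11].C/[CH:9]=[CH:10]\[N:3]1CCC[C@H]1[C:2](=O)[OH:6]>>C[C@H]([C@H]1C(=O)CCC2=C[C@@H](O)C[C@H](C)[C@]21C)[C@@H:1]([OH:11])[C@@H:9](C)/[CH:10]=[N+:3]1\CCC[C@H]1[C:2](=O)[O-:6]`. The step is an addition of a proline enamine to an aldehyde. The drawing has C1-C9 and O11-H6 forming and H6-O6 breaking. What has to be known is how far apart these atoms stand at the saddle point and how much energy that structure costs.

The forecaster pictured C9 adding to C1 together with H6 moving from O6 to O11. It reasoned that charge separation would be costly. The forecaster expected the proton to move early enough to offset the negative charge growing on O11. It expected a C1-C9 distance typical of an enamine attacking an acid-activated carbonyl. H6 should be roughly in flight between the two oxygens, with H6-O6 clearly stretched. The forecaster reasoned that the acid activating the aldehyde would lower the intrinsic cost. It thought that the branched aldehyde, the cis form of the enamine and the unsolvated charges would raise that cost. The forecaster judged that these effects would balance into one figure for the barrier.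

What can test all this? Behind both energies and geometries stands OrbMol v2, which is a neural network potential. Values are gas-phase electronic energy, measured from the complex of the two partners, if nothing else is said. Wiberg bond orders were computed with GFN2-xTB.

Take the new carbon-carbon bond. A yardstick for it is a C1-C9 distance of 1.57 Å in the path's last minimum. The computation returns C1-C9 at 1.92 Å at the transition state; the forecast of 2.00 Å for C1-C9 turned out 0.08 Å too long.

What about the proton? The intact acid offers a reference, an H6-O6 distance of 0.98 Å at the path's reactant end. Beside it the computed saddle point has H6-O6 at 1.09 Å at the saddle point; the forecast of 1.20 Å for H6-O6 was 0.11 Å too long.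

Which oxygen holds H6 closer in that structure? H6-O6 at the transition state, 1.09 Å, is shorter than O11-H6, 1.35 Å. The reference on the receiving side is an O11-H6 distance of 0.98 Å at the product end.

Lengths alone leave open how much bonding each contact carries, so the orders come next. The computed structure has C1-C9 with a bond order of 0.47 at the saddle and O11-H6 with a bond order of 0.27, beside H6-O6 with a bond order of 0.56. On the enamine stand C10-C9 with a bond order of 1.33 and N3-C10 with a bond order of 1.44. The aldehyde group carries C1-O11 with a bond order of 1.36, and the acid group O6-C2 with a bond order of 1.26.

What remains is the energy. For the balance of the step, the computation finds a reaction energy of 13.4 kcal/mol between the two end minima. The last question is how high the saddle point stands, and the answer is a barrier that comes to 28.2 kcal/mol; the blind guess of 13.0 kcal/mol for the barrier came out 15.2 kcal/mol too low. The path began from a single starting conformer. The potential stands in for ωB97M-V with def2-TZVPD. The energy of the saddle point was lowered by three tenths of a kcal/mol, to agree with DFT on like steps.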